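Take the two molecules as drawn: `CCC/[C:6](C)=[S+:1]/[O-:5].FC(F)(F)[C:4]#[CH:3]>>CCC[C@:6]1(C)[S:1][O:5][C:4](C(F)(F)F)=[CH:3]1`. What sits on the reacting atoms? On the left, C6 carries a propyl group and a methyl group and is double-bonded to S1; S1 bears the formal positive charge, and O5, bonded to S1, bears the formal negative one. On the right you have a terminal triple bond: C4 carries the trifluoromethyl group, and C3 carries a hydrogen.

As drawn, from left to right, this step is a 1,3-dipolar cycloaddition of a sulfine (a thiocarbonyl oxide) to an alkyne.

What has to happen to get from the left side to the right? You can read it off the drawing: C6-C3 forms and O5-C4 forms, and these two new bonds close a ring of five atoms in the product, with C6, S1, O5, C4 and C3 in it. C6-S1 drops to a single bond and C3-C4 drops to a double bond.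

Where was the saddle point found? At B3LYP-D3(BJ)/def2-SVP: the saddle point and the minima on both sides were optimised there, and every other level here is a single point on those geometries. Three things are open for you now. How high is the barrier at each level? What does the reaction energy come to at each? How far from the geometry's own level does each single point put the barrier?

Barriers are counted from the separated molecules; unless something else is named they are given in electronic energy, in the gas phase, at B3LYP-D3(BJ)/def2-SVP. To reach the saddle point, the two molecules have to pass a 12.6 kcal/mol barrier in electronic energy above the separated molecules at B3LYP-D3(BJ)/def2-SVP in the gas phase. The first single point gives a 21.0 kcal/mol barrier in electronic energy above the separated molecules at B3LYP/6-31G(d)//B3LYP-D3(BJ)/def2-SVP in the gas phase. The second gives a 14.7 kcal/mol barrier in electronic energy above the separated molecules at M06-2X/6-31G(d)//B3LYP-D3(BJ)/def2-SVP in the gas phase.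

Now the two ends of the step. For the optimised minima you have a reaction energy in electronic energy between the separate, relaxed molecules of the two sides at B3LYP-D3(BJ)/def2-SVP in the gas phase that comes to -63.7 kcal/mol. The first single point yields a reaction energy in electronic energy between the separate, relaxed molecules of the two sides at B3LYP/6-31G(d)//B3LYP-D3(BJ)/def2-SVP in the gas phase that comes to -55.6 kcal/mol. The second yields a reaction energy in electronic energy between the separate, relaxed molecules of the two sides at M06-2X/6-31G(d)//B3LYP-D3(BJ)/def2-SVP in the gas phase that comes to -67.9 kcal/mol.

Now set each single point against the geometry's own level. For the first, going from B3LYP-D3(BJ)/def2-SVP to B3LYP/6-31G(d)//B3LYP-D3(BJ)/def2-SVP, in electronic energy in the gas phase, raises the barrier, counted from the separated molecules, by 8.4 kcal/mol. For the second, going from B3LYP-D3(BJ)/def2-SVP to M06-2X/6-31G(d)//B3LYP-D3(BJ)/def2-SVP, in electronic energy in the gas phase, raises the barrier, counted from the separated molecules, by 2.1 kcal/mol. Outside that comparison, ωB97M-V/def2-TZVP, which benchmarks usually find more accurate, gives this step a barrier of 22.1 kcal/mol and a reaction energy of -52.7 kcal/mol on the same geometries.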